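The question: which bonds change in this step, and what barrier does the calculation give for it? As drawn in `Clc1cccc(-c2cc[n:4][c:6]([N:1]=[N+:9]=[N-:7])c2)c1>>Clc1cccc(-c2cc[n:4]3[n:7][n:9][n:1][c:6]3c2)c1`, the azido group sits on C6 of a pyridine ring, and the ring nitrogen N4 is the direct neighbour of C6. As drawn, from left to right, this step is an azide-tetrazole ring closure.

The reactant `[N-:7]=[N+:9]=[N:1][c:6]1cc(-c2cccc(Cl)c2)cc[n:4]1` is a pyridine with two substituents. The azido group is a chain of three nitrogens: N1 is bonded to C6, N9 is the middle atom and carries the formal positive charge, and N7 is the terminal atom and carries the formal negative charge. Besides N1 and N4, C6 is bonded to a ring carbon that bears hydrogen. N4 bears no substituent and no hydrogen, and its other ring neighbour is also a carbon with hydrogen. The second substituent is a chlorophenyl group, attached to the ring carbon para to N4, with its chlorine meta to the bond between the two rings. That group is attached to neither N4 nor C6.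

N4-N7 is the one bond that forms, and no bond is drawn as breaking. C6-N1, a single bond as drawn in the reactant, gains double-bond character. N9-N7 stands inside the azido group in the reactant and inside the new ring in the product. Reactant and product are isomers.

The product `Clc1cccc(-c2ccn3nnnc3c2)c1` holds a new five-membered ring of four nitrogens and one carbon, fused to the six-membered ring. It carries neither of the formal charges of the azido group.

Gas phase, electronic energies, barriers from the reactant at its lowest located minimum; the geometries come from B3LYP-D3(BJ)/def2-SVP. From B3LYP-D3(BJ)/def2-SVP to ωB97M-V/def2-TZVP this step's barrier goes from 20.7 kcal/mol to 20.2 kcal/mol: by -0.5 kcal/mol. That move has a median of -0.4 kcal/mol in its class (355 steps computed alike) and runs from -1.0 kcal/mol to +0.8 kcal/mol in eight of ten: this step lies inside that span. A small median move, -0.4 kcal/mol: on a next step of this class computed alike allow for 1.2 kcal/mol around the barrier at B3LYP-D3(BJ)/def2-SVP with the median added: so near the sum came to the barrier at ωB97M-V/def2-TZVP in eight of ten or more of these steps. For this step the sum is 20.3 kcal/mol and the barrier at ωB97M-V/def2-TZVP 20.2 kcal/mol: 0.1 kcal/mol apart, within the allowance.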